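`CCC(=O)[C:5](=[O:6])[C@@H:7](C)[Si:8](C)(C)C`

On C7 of the reactant sit a methyl group, one hydrogen and a trimethylsilyl group, attached through Si8, and C7 is joined to the carbonyl carbon C5, as the reaction drawn here has it: `CCC(=O)[C:5](=[O:6])[C@@H:7](C)[Si:8](C)(C)C>>CCC(=O)/[C:5]([O:6][Si:8](C)(C)C)=[CH:7]\C`. The step drawn here, read from left to right, is a 1,3-shift of a silyl group from carbon to oxygen. The reactant is an open chain that holds two adjacent ketone groups. C5 carries O6 as a double-bonded oxygen and is joined on one side to C7 and on the other to a second carbonyl carbon, which bears an ethyl group. C7 is a stereocentre in the reactant, and Si8 carries three methyl groups besides its bond to C7. O6 stands two bonds away from C7, through C5, and has no bond to silicon. The four atoms Si8, C7, C5 and O6 are those whose bonds change. Si8-C7 breaks and the new bond Si8-O6 forms, so the trimethylsilyl group passes from C7 to O6 with its three methyl groups intact. In the same step, C7-C5 rises to a double bond and C5-O6 drops to a single bond. The product is a silyl enol ether: O6 links C5 to Si8, C7 bears the methyl group and one hydrogen, and that methyl group is drawn trans to O6 across the new double bond. C5 keeps the second carbonyl group with its ethyl group, and the stereocentre at C7 is gone. Geometries from B3LYP-D3(BJ)/def2-SVP; on them electronic energies in the gas phase, barriers from the reactant at its lowest located minimum. The barrier of this step: 33.2 kcal/mol at B3LYP/def2-SVP; 34.9 kcal/mol at B3LYP-D3(BJ)/def2-SVP; the move, +1.7 kcal/mol. Its class, 118 steps computed alike, has a median of +1.0 kcal/mol for that change, with eight of ten from -0.1 kcal/mol to +1.7 kcal/mol: this step lies at the upper edge of that span. For a next step of this class computed alike: add the class's median to the barrier at B3LYP/def2-SVP and allow for 1.1 kcal/mol: in eight of ten or more of these steps the sum lay that near the barrier at B3LYP-D3(BJ)/def2-SVP. This step's own sum, 34.2 kcal/mol, misses its barrier at B3LYP-D3(BJ)/def2-SVP by 0.7 kcal/mol: within the allowance; with nothing added the two barriers lie 1.7 kcal/mol apart; this step is one of the 118 steps counted.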